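`FC(F)[C:9]#[N+:1][S-:2].CC/[CH:8]=[CH:3]/C=O`

Let us stand back and read the board. In the first partner, C9 carries a difluoromethyl group and is triply bonded to N1, which bears a formal positive charge, while S2, bonded to N1, bears the formal negative charge. The second partner is an alkene: C8 carries an ethyl group and C3 carries the aldehyde group. The reaction as drawn is `FC(F)[C:9]#[N+:1][S-:2].CC/[CH:8]=[CH:3]/C=O>>CC[C@H:8]1[C:9](C(F)F)=[N:1][S:2][C@@H:3]1C=O`. The step drawn here, read from left to right, is a 1,3-dipolar cycloaddition of a nitrile sulfide to an alkene. In the product, C9-C8 and S2-C3 are new bonds, C9-N1 drops to a double bond, and C8-C3 drops to a single bond. That product is a five-membered ring holding one nitrogen and one sulfur.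

How high is the saddle point on the way there? Which kind of energy do we quote, and from which starting point do we count?

Unless something else is named, an energy here is an electronic energy at ωB97M-V/def2-TZVP on geometries from B3LYP-D3(BJ)/def2-SVP in the gas phase, and a barrier is counted from the separated molecules. On that footing the calculation finds a barrier of 4.6 kcal/mol in electronic energy above the separated molecules at ωB97M-V/def2-TZVP//B3LYP-D3(BJ)/def2-SVP in the gas phase. Now we walk through the kinds of energy, one at a time. With zero-point energy in the count, the saddle point shows a barrier of 5.7 kcal/mol in electronic energy with zero-point energy above the separated molecules at ωB97M-V/def2-TZVP//B3LYP-D3(BJ)/def2-SVP in the gas phase.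

Enthalpy is the next kind on the board. The enthalpy of activation is the difference in heat content between the saddle point and the starting point, taken at constant pressure. Here we have a barrier of 5.3 kcal/mol in enthalpy above the separated molecules at ωB97M-V/def2-TZVP//B3LYP-D3(BJ)/def2-SVP in the gas phase.

Free energy comes next, and the calculation places a barrier of 18.4 kcal/mol in free energy (harmonic, 1 atm) above the separated molecules at ωB97M-V/def2-TZVP//B3LYP-D3(BJ)/def2-SVP in the gas phase. Now the low modes get their own treatment, and we read a barrier of 19.4 kcal/mol in free energy (low modes after Grimme, 1 atm) above the separated molecules at ωB97M-V/def2-TZVP//B3LYP-D3(BJ)/def2-SVP in the gas phase. Changing the standard state brings us to a barrier of 16.5 kcal/mol in free energy (harmonic, 1 M) above the separated molecules at ωB97M-V/def2-TZVP//B3LYP-D3(BJ)/def2-SVP in the gas phase, and with the low modes treated as before to a barrier of 17.5 kcal/mol in free energy (low modes after Grimme, 1 M) above the separated molecules at ωB97M-V/def2-TZVP//B3LYP-D3(BJ)/def2-SVP in the gas phase.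

Where else can the count begin? The saddle point has a barrier of 12.0 kcal/mol in electronic energy above the complex of the two partners at ωB97M-V/def2-TZVP//B3LYP-D3(BJ)/def2-SVP in the gas phase. The free-energy count from that complex has a barrier of 14.3 kcal/mol in free energy (harmonic, 1 atm) above the complex of the two partners at ωB97M-V/def2-TZVP//B3LYP-D3(BJ)/def2-SVP in the gas phase.

How far apart do the two zeros lie? Counted from the complex of the two partners the barrier in electronic energy at B3LYP-D3(BJ)/def2-SVP in the gas phase is 10.1 kcal/mol higher than counted from the separated molecules. The depth of the complex is no sharp number here: in a double-zeta basis close partners borrow each other's basis functions, and that lowers both the complex and the transition state by a few kcal/mol against the separated molecules.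

The path ends with a reaction energy of -36.4 kcal/mol in electronic energy between the minima at the two ends of the path at B3LYP-D3(BJ)/def2-SVP in the gas phase. We close on a reaction energy of -47.5 kcal/mol in electronic energy between the minima at the two ends of the path at ωB97M-V/def2-TZVP//B3LYP-D3(BJ)/def2-SVP in the gas phase.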